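At the top of this step, where does the hydrogen stand? Let us put the reaction on the board: `c1coc([C:3]#[N+:7][CH-:8]/[CH:10]=[CH:1]\[CH3:2])c1>>c1coc(/[CH:3]=[N:7]/[CH:8]=[CH:10]\[CH:1]=[CH2:2])c1`. As drawn, from left to right, this step is a [1,6] shift of hydrogen from a methyl group, cis to the dipole on the far carbon of the vinyl group, to the nitrile carbon of a C-vinyl nitrile ylide, giving a 2-azatriene.

Read the left side. C3 is the nitrile carbon and carries a furan ring; it is triply bonded to N7, which bears the formal plus charge. N7 is joined to C8, which bears the formal minus charge and one hydrogen. The chain runs from C8 to C10, then through a double bond to C1, and ends in the methyl carbon C2. H2 is one of the three hydrogens on C2. On the right, C3 holds the former H2 and has a double bond to N7, C2 is a terminal methylene carbon, and the formal charges are gone.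

Now the bookkeeping. One bond forms, H2-C3, and one breaks, H2-C2. Along the chain, C2-C1 rises to a double bond, C1-C10 drops to a single bond, and C10-C8 rises to a double bond. What is open? How long are the two bonds to H2 at the saddle point? Does one run ahead of the other? Does H2 carry charge with it? Does the chain rewrite its bonds along with the transfer, or in a separate stage?

Start with the distances. The calculation begins from H2-C2 at 1.10 Å at the reactant end of the path. The optimised saddle point has a single imaginary frequency of 1114i cm-1 and lengths of 1.43 Å for H2-C3 and 1.30 Å for H2-C2 at the transition state. The product carries H2-C3 at 1.10 Å at the product end of the path.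

For how far each bond has come, we turn to bond orders. Here the charges are IAO charges and the bond orders are of Wiberg's kind, in the IAO basis, at B3LYP-D3(BJ)/def2-SVP. H2-C3 stands at 42% of its change in bond order at the transition state, and H2-C2 stands at 44% of its change in bond order. At the transition state, H2-C2 and H2-C3 are about equally far along. The two forming and breaking bonds have made 43% of their change in bond order on average at the transition state, and the saddle point is central.

And the charge on the travelling atom? We find H2 with a charge of 0.13 e at the reactant end of the path and H2 with a charge of 0.13 e at the transition state.

Next, the chain. The saddle point has C2-C1 with a bond order of 1.26, C1-C10 with a bond order of 1.56 and C10-C8 with a bond order of 1.29. Along the path the bonds change in one stage.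

What remains is the cost. Throughout, the level is ωB97M-V/def2-TZVP//B3LYP-D3(BJ)/def2-SVP in the gas phase, the energies are given in free energy (harmonic, 1 atm) and a barrier is counted from the minimum at the reactant end of the path, unless something else is named. The step has a barrier that comes to 12.8 kcal/mol in free energy (harmonic, 1 atm) above the minimum at the reactant end of the path at ωB97M-V/def2-TZVP//B3LYP-D3(BJ)/def2-SVP in the gas phase. It closes with a -20.5 kcal/mol reaction energy in free energy (harmonic, 1 atm) between the minima at the two ends of the path at ωB97M-V/def2-TZVP//B3LYP-D3(BJ)/def2-SVP in the gas phase.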